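`C[O:4][C:7](N)(N)[CH2:5][NH2:3]`

C7 carries two amino groups and the methoxy oxygen O4, and its fourth bond runs to the methylene carbon C5, which bears the amino nitrogen N3; the step as drawn is `C[O:4][C:7](N)(N)[CH2:5][NH2:3]>>C[O:4][CH2:5][C:7](N)(N)[NH2:3]`. A class here gathers steps in which the same bonds change; in this step a carbon-nitrogen bond forms, a carbon-oxygen bond forms, a carbon-nitrogen bond breaks and a carbon-oxygen bond breaks; its fellow members are steps that start from one molecule, from two public data sets, recomputed here. Of a structure only the changing bonds, and which of them have an atom in common, decide on membership; 10 non-hydrogen atoms is the largest member's size.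

What kind of molecule is the reactant, `C[O:4][C:7](N)(N)[CH2:5][NH2:3]`? It is an open chain with no ring and no formal charge on any atom. C7 has four single bonds, three of them to heteroatoms. O4 has a methyl group as its second substituent, while C5 and N3 each bear two hydrogens.

Which bonds change, and between which atoms? Four bonds change, all among C5, C7, N3 and O4. C7-O4 breaks and C5-N3 breaks, so each of the two heteroatoms parts from the carbon that holds it in the reactant. C5-O4 forms and C7-N3 forms, so each of them binds the neighbouring carbon in its place.

What do the reacting atoms make at the saddle point? There, C5, C7, N3 and O4 form a ring of four atoms.

What is new in the product, `C[O:4][CH2:5][C:7](N)(N)[NH2:3]`? C7 now bears three amino groups, N3 among them, and C5 now bears O4 with its methyl group.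

Both barriers are electronic energies in the gas phase, counted from the minimum at the reactant end of the path, on geometries from B3LYP-D3(BJ)/def2-SVP.

The barrier of this step: 78.8 kcal/mol at B3LYP-D3(BJ)/def2-SVP; 83.1 kcal/mol at ωB97M-V/def2-TZVP; the move, +4.3 kcal/mol. Of its class 107 steps are computed alike: for them that move has a median of +1.4 kcal/mol, and eight of ten lie between -1.9 kcal/mol and +6.9 kcal/mol: this step lies inside that span. A median move of +1.4 kcal/mol is less than the scatter around it: the allowance counts for more than the median; for a next step computed alike expect the barrier at ωB97M-V/def2-TZVP within 5.5 kcal/mol of its barrier at B3LYP-D3(BJ)/def2-SVP plus the class's median: the sum lay that near in eight of ten or more of the steps counted. This step's own two misses: 4.3 kcal/mol with nothing added, 2.9 kcal/mol with the median added (80.2 kcal/mol against 83.1 kcal/mol); the second is within the allowance. This step is one of the 107 steps counted.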